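I start with what is drawn. `CC[C:7]#[N+:1][N-:9]C` is a chain of three atoms: C7, N1 and N9. An ethyl group sits on C7. A methyl group sits on N9. As drawn, C7 is triple-bonded to N1, with a formal positive charge on N1 and a formal negative charge on N9. The partner is `CC/[CH:8]=[CH:2]/C`, with a trans double bond between C8 and C2. An ethyl group sits on C8. A methyl group sits on C2. Each of these two carbons also carries one hydrogen. The two ends of the double bond differ by one carbon in the side chain.

Now I see a fork. C7 and N9 must both bond to the double bond. The product ring holds five atoms: C7, N1, N9, C2 and C8. The two ends can meet in two ways.

Path 2 is `CC[C:7]#[N+:1][N-:9]C.CC/[CH:8]=[CH:2]/C>>CC[C:7]1=[N:1][N:9](C)[C@H:2](C)[C@H:8]1CC`. Here C7-C8 forms and N9-C2 forms. Its product is `CC[C:7]1=[N:1][N:9](C)[C@H:2](C)[C@H:8]1CC`. In that ring the carbon with the ethyl group stands next to C7, which also bears an ethyl group.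

Path 1 is `CC[C:7]#[N+:1][N-:9]C.CC/[CH:8]=[CH:2]/C>>CC[C:7]1=[N:1][N:9](C)[C@@H:8](CC)[C@@H:2]1C`. Here C7-C2 forms and N9-C8 forms. Its product is `CC[C:7]1=[N:1][N:9](C)[C@@H:8](CC)[C@@H:2]1C`. In that ring the carbon with the methyl group stands next to C7, and the carbon with the ethyl group is bonded to N9. On both paths C8-C2 drops to a single bond.

What should separate the two? The forecaster reasoned that two simple alkyl groups would leave the double bond almost without electronic bias. It reasoned that the carbon-carbon contact would be the tighter of the two. The forecaster expected that path 2 would press the two ethyl groups against each other in that contact. That repulsion should add slightly to its barrier. The forecaster expected that path 1 would have the lower barrier.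

Energies are given in electronic energy at ωB97M-V/def2-TZVP//B3LYP-D3(BJ)/def2-SVP in the gas phase and a barrier is counted from the separated molecules, unless something else is named. Now the two barriers: the blind forecast that path 1 would have the lower barrier does not hold: the barrier in electronic energy above the separated molecules at ωB97M-V/def2-TZVP//B3LYP-D3(BJ)/def2-SVP in the gas phase on path 2, 7.4 kcal/mol, and that on path 1, 7.3 kcal/mol, are about the same.

Next I want the two forming bonds at each saddle point. Path 2 has 2.31 Å for C7-C8 and 2.45 Å for N9-C2 at the transition state of path 2. Path 1 has 2.31 Å for C7-C2 and 2.47 Å for N9-C8 at the transition state of path 1. At each transition state the reacting atoms form a ring of five atoms.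

I settle the verdict now. The barrier in electronic energy above the separated molecules at ωB97M-V/def2-TZVP//B3LYP-D3(BJ)/def2-SVP in the gas phase of path 1 and that of path 2 lie 0.1 kcal/mol apart, which counts as about the same. That leaves one statement: path 1 and path 2 lie too close to name a winner.

Now I ask how far the bonds have come at each saddle point. The bond orders are of Wiberg's kind, in the IAO basis, at B3LYP-D3(BJ)/def2-SVP. In that measure, the two paths are about the same in the mean share of their change in bond order that the two forming bonds have made and the synchronicity, all at the transition state. On the position along the path, the transition state is early in both paths.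

Then the product end. Each path closes its ring, with C7 double-bonded to N1 in both products. For the two products, the reaction energy in electronic energy between the separate, relaxed molecules of the two sides at ωB97M-V/def2-TZVP//B3LYP-D3(BJ)/def2-SVP in the gas phase on path 2, -71.2 kcal/mol, and that on path 1, -71.3 kcal/mol, are about the same. One last check on the barriers: the barrier in electronic energy above the separated molecules at B3LYP-D3(BJ)/def2-SVP in the gas phase on path 2, 3.6 kcal/mol, and that on path 1, 3.6 kcal/mol, are about the same.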